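`CS(=O)(=O)/[CH:2]=[CH:7]/[CH:4]=[CH2:9].O=C1OC(=O)[CH:8]=[CH:6]1>>CS(=O)(=O)[C@H:2]1[CH:7]=[CH:4][CH2:9][C@@H:6]2C(=O)OC(=O)[C@H:8]12`

`C/[CH:2]=[CH:7]/[CH:4]=[CH2:9].O=C1OC(=O)[CH:8]=[CH:6]1>>C[C@H:2]1[CH:7]=[CH:4][CH2:9][C@@H:6]2C(=O)OC(=O)[C@H:8]12`

Read from left to right, both reactions drawn here are of one class: each is a Diels-Alder reaction.

One group is the whole change between the two structures: C2 carries a methylsulfonyl group in the methylsulfonyl member and a methyl group in the methyl member. In each member the open-chain partner is a butadiene, its four carbons running C2, C7, C4, C9, with double bonds drawn at C7-C2 and C9-C4. C9 is a bare methylene end, and C2 is the other end of the chain. The methylsulfonyl group is joined to C2 through sulfur, which also bears two oxygens and a methyl group. The methyl group is joined to C2 through its own carbon. The other partner is the same molecule in both members: maleic anhydride, a five-membered ring of four carbons and one oxygen, with its double bond at C6-C8 between the two carbonyl carbons.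

In both reactions two bonds form, C9-C6 and C2-C8, and no bond breaks. C7-C2, C9-C4 and C6-C8 each drop to a single bond, and C4-C7 rises to a double bond. The changed group therefore sits directly on an atom that gains a bond. Each product is a bicyclic anhydride: a six-membered carbon ring of C2, C7, C4, C9, C6 and C8, fused along C6-C8 to the anhydride ring, with the group still on C2.

Which barrier is the lower is said only for gaps over 1.0 kcal/mol; a barrier means, for both members, the height above the separated molecules; electronic energy and the level B3LYP-D3(BJ)/def2-SVP hold for every barrier here; each structure is the one optimised in the gas phase, and the solvent model is laid on it by a single point. The members are compared by their exo transition states, and the endo ones are left out.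

In the gas phase, the methylsulfonyl member has a barrier of 6.8 kcal/mol and the methyl member one of 5.8 kcal/mol: 1.0 kcal/mol apart, and so too close to call.

The barriers in a conductor-like polarizable continuum model of toluene are 8.0 kcal/mol for the methylsulfonyl member and 5.7 kcal/mol for the methyl member; the methyl member's is the lower by 2.3 kcal/mol.

With the change of medium the methylsulfonyl member's barrier moves by +1.2 kcal/mol and the methyl member's by -0.1 kcal/mol; taken as the methyl member's barrier less the methylsulfonyl member's, the gap is -1.0 kcal/mol in the gas phase and -2.3 kcal/mol in the conductor-like model of toluene, a move of 1.3 kcal/mol.

Taking the counted pairs of the class together, 3,493 pairs of 3,736 reactions, by size, the median move is 0.4 kcal/mol for a barrier and 0.2 kcal/mol for a gap, and eight gaps of ten move by 0.5 kcal/mol or less; the order that is called in the gas phase, in 2,041 pairs, stands in the conductor-like model of toluene in 1,891, is turned round in none and is too close to call in 150; the count holds this pair too.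

With a further pair of the class in view, the gap in the conductor-like model of toluene is estimated as the gap in the gas phase, plus or minus 0.5 kcal/mol in eight cases of ten; a single barrier is another matter: its median move, 0.4 kcal/mol, is at least twice the gap's, 0.2 kcal/mol; the 0.5 kcal/mol comes from the spread of the gaps' moves and holds nothing of the error of the continuum model.

Here the gap moves by 1.3 kcal/mol and so lies beyond the 0.5 kcal/mol that eight of ten keep; in the gas phase the two are too close to call; in the conductor-like model of toluene the methyl member has the lower barrier.

How often such an estimate holds was counted on some computed cases of the class; for further cases it may hold less often.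

The gas-phase barriers are better taken from ωB97M-V/def2-TZVP, which on the same geometries gives 16.8 kcal/mol for the methylsulfonyl member and 13.1 kcal/mol for the methyl member. By those values the methyl member has the lower barrier.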